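`C[CH:8](CNN)[CH:2](O)[OH:4]`

Two bonds have to break and one has to form. O4-H4 breaks, C2-C8 breaks, and C8-H4 forms. The whole change reads `C[CH:8](CNN)[CH:2](O)[OH:4]>>O[CH:2]=[O:4].C[CH2:8]CNN`.

What sits around these atoms? In the reactant `C[CH:8](CNN)[CH:2](O)[OH:4]`, C2 carries two hydroxyl groups and one hydrogen, and O4 is the oxygen of one of those hydroxyl groups. C8 is the neighbouring carbon. It bears a methyl group and a methylene group that is tied to a hydrazine unit. H4 is the hydroxyl hydrogen on O4.

What does each side of the broken carbon-carbon bond become? C2 keeps its other hydroxyl group, and C2-O4 rises to a double bond, which gives `[O:4]=[CH:2]O`. C8 takes up H4 and gives `CCCNN`.

Which shape does the saddle point need? H4 is handed from O4 to C8, and these two atoms are both bonded to C2 in the reactant. The reacting atoms C2, O4, H4 and C8 therefore close a ring of four atoms.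

How long are the three bonds in that ring? The calculation gives 1.51 Å for C8-H4 and 1.20 Å for O4-H4 and 2.24 Å for C2-C8 at the transition state.

How far has each bond changed in this one picture? A word on the measure is needed here: the bond orders are of Wiberg's kind, in the IAO basis and the charges are IAO charges, at B3LYP-D3(BJ)/def2-SVP on the data set's geometries. For the carbon-carbon bond and the new bond to hydrogen, C2-C8 stands at 67% of its change in bond order at the transition state, and C8-H4 stands at 30% of its change in bond order. Between these two, at the transition state, C2-C8 is further along than C8-H4. For the hydroxyl bond, O4-H4 stands at 55% of its change in bond order at the transition state.

What of the carbon-oxygen bond that is drawn double in the product? The calculation gives a C2-O4 bond order of 1.17 at the transition state.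

Where does the electron density sit when the carbon-carbon bond is stretched like this? On the two carbon atoms the calculation finds a charge of -0.36 e on C8 and a charge of 0.43 e on C2.

Does the saddle point look like one side or the other? By the calculation, the three forming and breaking bonds have made 50% of their change in bond order on average, and this is a central transition state.

Now the energies, and the convention for them: the level is B3LYP-D3/TZVP in the gas phase and the energies are given in electronic energy, unless something else is named; a barrier is counted from the reactant as the data set optimised it on its own. The RGD1 data set gives the energies, at B3LYP-D3/TZVP; ours, on the set's geometries, are the bond orders and charges, at B3LYP-D3(BJ)/def2-SVP; the set assigned the saddle point to this reaction with a trained classifier, and it reports no path followed from it at a DFT level.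

How high is the climb to the four-membered ring? The calculation gives a barrier in electronic energy at B3LYP-D3/TZVP in the gas phase (above the reactant as the data set optimised it on its own) that comes to 79.7 kcal/mol.

How do the two sides compare? The calculation gives a reaction energy of 9.0 kcal/mol in electronic energy at B3LYP-D3/TZVP in the gas phase (between the molecules of the two sides, each as the data set optimised it on its own).

And what does the way back cost, with the two products joined again? The calculation gives a reverse barrier of 70.7 kcal/mol in electronic energy at B3LYP-D3/TZVP in the gas phase (above the separate products, each as the data set optimised it on its own).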